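`C1CC12[CH:3]=[CH:5][CH:6]=[CH:9]2.C[C:1](c1ccccc1)=[S:2]>>C[C@@:1]1(c2ccccc2)[C@H:3]2C3(CC3)[C@H:9]([CH:6]=[CH:5]2)[S:2]1`

`C1CC12[CH:3]=[CH:5][CH:6]=[CH:9]2.C[C:1](c1ccco1)=[S:2]>>C[C@:1]1(c2ccco2)[C@@H:3]2C3(CC3)[C@@H:9]([CH:6]=[CH:5]2)[S:2]1`

The pair shown is made of two reactions of a single class: each time, from left to right as drawn, a hetero-Diels-Alder reaction of a diene with a thiocarbonyl compound.

The single change between the two structures is the group on C1: phenyl in the phenyl member, 2-furyl in the 2-furyl member. The phenyl ring has six carbons; the 2-furyl ring has four carbons and one oxygen, and it is attached to C1 through the carbon next to that oxygen. On the left-hand side of each reaction stand two molecules. One is the diene, a five-membered carbon ring with the double bonds C3-C5 and C6-C9; its remaining ring carbon, bonded to both C3 and C9, is also a member of a three-membered ring. The other is the thiocarbonyl compound, in which C1 carries a methyl group and the changed group and is double-bonded to S2. On the right-hand side stands one molecule, a bridged bicycle. In both members two bonds form, C3-C1 and C9-S2. They close a six-membered ring of C1, S2, C9, C6, C5 and C3, which the carbon between C3 and C9 bridges. C3-C5, C6-C9 and C1-S2 each drop to a single bond, and C5-C6 rises to a double bond. The changed group stands directly on C1, an atom whose bonds change: on the left-hand side on a carbon double-bonded to S2, on the right-hand side on a ring carbon bonded to S2, C3 and the methyl group.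

For both members the reaction energy is taken between the separate, relaxed molecules of the two sides, right-hand side less left-hand side; a difference of 1.0 kcal/mol or less is too close to call; above that, the lower reaction energy is the more negative or less positive one; the four reaction energies are electronic energies, computed for the gas phase; the same structures, those optimised at B3LYP-D3(BJ)/def2-SVP, are used at both levels.

The phenyl member has a reaction energy of -4.9 kcal/mol at B3LYP/def2-SVP, the 2-furyl member one of -3.7 kcal/mol; the two differ by 1.2 kcal/mol, with the phenyl member the lower.

Taken at B3LYP-D3(BJ)/def2-SVP, the reaction energy is -18.1 kcal/mol in the phenyl member's case and -16.3 kcal/mol in the 2-furyl member's; the difference comes to 1.8 kcal/mol, and the lower value belongs to the phenyl member.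

On paper, the 2-furyl member's reaction forwards and the phenyl member's backwards add up to an exchange, whose energy is the 2-furyl member's reaction energy less the phenyl member's.

On going from B3LYP/def2-SVP to B3LYP-D3(BJ)/def2-SVP the reaction energy of the phenyl member shifts by -13.2 kcal/mol, the one of the 2-furyl member by -12.6 kcal/mol; the difference was +1.2 kcal/mol and becomes +1.8 kcal/mol: a change of 0.6 kcal/mol.

Within the class (32 counted pairs from 54 reactions), the median shift of a reaction energy is 11.6 kcal/mol in size, the median change of a difference 0.5 kcal/mol; eight in ten differences change by 0.7 kcal/mol or less; ranking is possible at B3LYP/def2-SVP for 25 pairs: at B3LYP-D3(BJ)/def2-SVP the ranking comes out the same in 23, opposite in none, too close to call in 2; the pairs counted for the class include this pair.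

For one more pair from the class, no correction is applied: the difference at B3LYP/def2-SVP is taken over at B3LYP-D3(BJ)/def2-SVP, and eight times out of ten that misses by 0.7 kcal/mol or less; the lower member stays the lower in 23 of 25 pairs that can be ranked; for a single reaction energy the median shift is 11.6 kcal/mol: at least twice a difference's 0.5 kcal/mol; the accuracy of either level is not what these counts test.

This pair: a change of 0.6 kcal/mol in the difference, within the 0.7 kcal/mol that covers eight pairs in ten; the phenyl member stays the lower member, at B3LYP/def2-SVP and at B3LYP-D3(BJ)/def2-SVP.

How often such an estimate holds was counted on some computed cases of the class; for further cases it may hold less often.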